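Which bonds change when this chain closes to a ring, and what does the calculation make of the step?

Let us begin at the reacting atoms in `C[C:8](/[CH:3]=[N:6]/c1ccc(C2OCCO2)cc1)=[N+:5]=[N-:9]>>C[c:8]1[cH:3][n:6](-c2ccc(C3OCCO3)cc2)[n:9][n:5]1`. C8 carries a methyl group and the diazo group, whose nitrogens are N5, bonded to C8, and the terminal N9. C3 carries one hydrogen and links C8 to N6. N6 is the imine nitrogen, double-bonded to C3, and it carries a benzene ring; para to N6 on that ring sits a dioxolane ring, attached through its carbon between the two oxygens. The reactant is neutral overall, with a formal plus charge on N5 and a formal minus charge on N9.

As drawn, from left to right, this step is a ring closure of an alpha-diazoimine to a 1,2,3-triazole.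

The new bond N6-N9 joins the two ends of the chain N9, N5, C8, C3, N6, so a ring closes. On the left N9 is bonded to N5 alone; on the right it is bonded to N5 and N6. N6 is bonded to C3 and the benzene ring on the left, and on the right it has N9 as a third partner. The product is the triazole, whose ring holds two carbons and three nitrogens, and it carries no formal charges. No bond breaks. Written with alternating single and double bonds in the ring, C3-C8 rises to a double bond, and N6-C3 and C8-N5 each drop to a single bond.

Reaction energies are differences between the minima at the two ends of the path; all energies are electronic energies in the gas phase; the geometries come from B3LYP-D3(BJ)/def2-SVP and stay the same at both levels. For this step the calculation gives a reaction energy of -23.7 kcal/mol at M06-2X/def2-TZVP and of -26.1 kcal/mol at ωB97M-V/def2-TZVP; that is a shift of -2.4 kcal/mol. Within the class, over 38 counted steps, the median shift is -2.5 kcal/mol and eight of ten fall between -2.6 kcal/mol and -2.3 kcal/mol; among those counted, this step lies inside that span. With a further step of this class in hand, the estimate of the reaction energy at ωB97M-V/def2-TZVP is the value at M06-2X/def2-TZVP less 2.5 kcal/mol, usually to within 0.2 kcal/mol, as far as that span reaches from the median; it is the shift's spread that the margin measures: how near either level comes to the true value is another matter. Worked on this step, -23.7 kcal/mol less 2.5 kcal/mol makes -26.2 kcal/mol, against -26.1 kcal/mol at ωB97M-V/def2-TZVP, a gap of 0.1 kcal/mol, inside the margin.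

How often such an estimate holds was counted on some computed cases of the class; for further cases it may hold less often.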